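`C=CC[N+:2](=[CH2:9])[O-:7].C/[CH:3]=[CH:4]/[N+](=O)[O-]>>C=CC[N:2]1[CH2:9][C@H:4]([N+](=O)[O-])[C@@H:3](C)[O:7]1`

`C=CC[N+:2](=[CH2:9])[O-:7].C/[CH:4]=[CH:3]/C>>C=CC[N:2]1[CH2:9][C@@H:4](C)[C@H:3](C)[O:7]1`

One class holds both reactions shown: taken from left to right as drawn, either one is a 1,3-dipolar cycloaddition of a nitrone to an alkene.

Same nitrone on the left-hand side of the nitro member and the methyl member: N2 carries an allyl group, a double bond to the methylene carbon C9 and a single bond to O7, with a formal plus on N2 and a formal minus on O7. Its partner on the left is an alkene, C4-C3, with a methyl group on C3 in both members. On the right of each stands one molecule, a five-membered ring running N2, C9, C4, C3, O7 and back to N2. New on the right are two bonds, C9-C4 and O7-C3. C9-N2 drops to a single bond, C4-C3 drops to a single bond, and the two formal charges are gone. The one changed group sits on C4: the nitro member has a nitro group there, the methyl member a methyl group. On the left, C4 is an alkene carbon; on the right, it is the ring carbon bonded to C9 and C3. On both sides the group stands directly on C4, an atom whose bonds change.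

One definition serves both members: right-hand side less left-hand side, taken between the separate, relaxed molecules of the two sides; reaction energies are ranked with their signs, the more negative being the lower, and not ranked at 1.0 kcal/mol or less apart; only the level changes; the reaction energies stay electronic and in the gas phase; structures are not part of the comparison: reactants and products are those optimised at B3LYP-D3(BJ)/def2-SVP for both levels.

The nitro member's reaction energy at M06-2X/def2-TZVP amounts to -36.4 kcal/mol, the methyl member's to -34.2 kcal/mol, so that the nitro member lies 2.2 kcal/mol lower.

At ωB97M-V/def2-TZVP, -37.6 kcal/mol is computed as the reaction energy of the nitro member, -35.6 kcal/mol as that of the methyl member: the nitro member is lower in reaction energy by 2.0 kcal/mol.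

Run the methyl member's reaction forwards and the nitro member's backwards, on paper: the energy of that exchange is the methyl member's reaction energy less the nitro member's.

As the level changes, the nitro member's reaction energy shifts by -1.2 kcal/mol, the methyl member's by -1.4 kcal/mol: the difference goes from +2.2 kcal/mol to +2.0 kcal/mol, a change of 0.2 kcal/mol.

For 534 counted pairs from 643 reactions of the class, the median shift of a reaction energy is 1.7 kcal/mol in size, the median change of a difference 0.3 kcal/mol; eight in ten differences change by 0.6 kcal/mol or less; of 381 pairs with a lower member at M06-2X/def2-TZVP, that member is still the lower at ωB97M-V/def2-TZVP in 357, the other one in none, and the call is too close in 24; this pair was itself counted for the class.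

In the case of one more pair from this class, no correction is applied: the difference at M06-2X/def2-TZVP is taken over at ωB97M-V/def2-TZVP, and eight times out of ten that misses by 0.6 kcal/mol or less; the lower member stays the lower in 357 of 381 pairs that can be ranked; single reaction energies are shifted at least twice as much, 1.7 kcal/mol against 0.3 kcal/mol in the median; what is measured is the change of level, not the error of either level.

For this pair the rule is off by 0.2 kcal/mol, a miss within the 0.6 kcal/mol that covers eight pairs in ten; at M06-2X/def2-TZVP as at ωB97M-V/def2-TZVP, the lower reaction energy belongs to the nitro member.

How often such an estimate holds was counted on some computed cases of the class; for further cases it may hold less often.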